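`COC(=O)[c:5]1[n:9][n:6][cH:10][n:1][n:2]1.CO[C:8]#[C:7]C`

Notes to self: one saddle point, many barriers. On the ring, C5 carries the ester group and is bonded to N2 and N9, while C10 carries a hydrogen and is bonded to N1 and N6. On the alkyne, C8 carries the methoxy group and C7 carries the methyl group. The step as drawn: `COC(=O)[c:5]1[n:9][n:6][cH:10][n:1][n:2]1.CO[C:8]#[C:7]C>>COC(=O)[C@:5]12[N:9]=[N:6][C@H:10]([N:1]=[N:2]1)[C:7](C)=[C:8]2OC`. As drawn, from left to right, this step is a Diels-Alder reaction of an azine with an alkyne. Two bonds form, C5-C8 and C10-C7, and none breaks. C8-C7 goes from a triple bond to a double bond. In the ring, N2-N1 and N9-N6 rise to double bonds, and C5-N2, C5-N9, N1-C10 and N6-C10 drop to single bonds.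

From the structures the forecaster reasoned that the ester group would lower the empty orbital of the ring. It reasoned that the methoxy group would raise the occupied orbital of the alkyne and concentrate density on C7. The forecaster mistakenly judged that joining C7 to C10 and C8 to C5 would be the less natural pairing (in the usual picture it is the matched one, as the electron-rich C7 meets the ring carbon far from the ester), and so it expected that pairing to cost something at the barrier. The forecaster expected the strong overall orbital match to offset part of that supposed cost. For the overall energy, the forecaster reasoned that two new carbon-carbon sigma bonds should outweigh the stabilization lost from the ring and one pi bond of the alkyne. It expected the bicyclic frame to cost some energy, and it still expected a clear net release.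

Now the height of the climb. Ground rules: what follows is electronic energy at ωB97M-V/def2-TZVP on geometries from B3LYP-D3(BJ)/def2-SVP in the gas phase, with each barrier counted from the separated molecules, wherever nothing else is named. Bare electronic energy comes first, and the calculation gives a 12.4 kcal/mol barrier in electronic energy above the separated molecules at ωB97M-V/def2-TZVP//B3LYP-D3(BJ)/def2-SVP in the gas phase. The blind forecast of 17.0 kcal/mol for the barrier in electronic energy above the separated molecules at ωB97M-V/def2-TZVP//B3LYP-D3(BJ)/def2-SVP in the gas phase turned out 4.6 kcal/mol too high.

Next, the kinds of energy, all for this one saddle point. Zero-point energy brings in a 13.8 kcal/mol barrier in electronic energy with zero-point energy above the separated molecules at ωB97M-V/def2-TZVP//B3LYP-D3(BJ)/def2-SVP in the gas phase. Enthalpy comes next with a 12.9 kcal/mol barrier in enthalpy above the separated molecules at ωB97M-V/def2-TZVP//B3LYP-D3(BJ)/def2-SVP in the gas phase. The step to free energy yields a 28.9 kcal/mol barrier in free energy (harmonic, 1 atm) above the separated molecules at ωB97M-V/def2-TZVP//B3LYP-D3(BJ)/def2-SVP in the gas phase. Separate handling of the low modes leaves a 28.5 kcal/mol barrier in free energy (low modes after Grimme, 1 atm) above the separated molecules at ωB97M-V/def2-TZVP//B3LYP-D3(BJ)/def2-SVP in the gas phase. For dissolved species, the standard state of a free energy is the reference concentration at which every species is taken to stand. On that footing the harmonic treatment has a 27.0 kcal/mol barrier in free energy (harmonic, 1 M) above the separated molecules at ωB97M-V/def2-TZVP//B3LYP-D3(BJ)/def2-SVP in the gas phase. The low-mode treatment has a 26.6 kcal/mol barrier in free energy (low modes after Grimme, 1 M) above the separated molecules at ωB97M-V/def2-TZVP//B3LYP-D3(BJ)/def2-SVP in the gas phase.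

Every count so far started from the separated molecules. The other zero is the minimum at the reactant end of the path, which yields a 21.0 kcal/mol barrier in electronic energy above the complex of the two partners at ωB97M-V/def2-TZVP//B3LYP-D3(BJ)/def2-SVP in the gas phase. The same zero carries a 23.9 kcal/mol barrier in free energy (harmonic, 1 atm) above the complex of the two partners at ωB97M-V/def2-TZVP//B3LYP-D3(BJ)/def2-SVP in the gas phase. How far apart do the two zeros lie? Counted from the complex of the two partners the barrier in electronic energy at B3LYP-D3(BJ)/def2-SVP in the gas phase is 11.7 kcal/mol higher than counted from the separated molecules. Keep basis-set superposition in mind: with a double-zeta basis, partners that sit close use each other's basis functions, so the complex and the saddle point both come out a few kcal/mol too low relative to the separated molecules.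

Last, where the step leads. The path ends with a -34.9 kcal/mol reaction energy in electronic energy between the minima at the two ends of the path at B3LYP-D3(BJ)/def2-SVP in the gas phase. The better level has a -39.0 kcal/mol reaction energy in electronic energy between the minima at the two ends of the path at ωB97M-V/def2-TZVP//B3LYP-D3(BJ)/def2-SVP in the gas phase. The two sides also show a -47.6 kcal/mol reaction energy in electronic energy between the separate, relaxed molecules of the two sides at ωB97M-V/def2-TZVP//B3LYP-D3(BJ)/def2-SVP in the gas phase. The blind forecast of -29.0 kcal/mol for the reaction energy in electronic energy between the separate, relaxed molecules of the two sides at ωB97M-V/def2-TZVP//B3LYP-D3(BJ)/def2-SVP in the gas phase turned out 18.6 kcal/mol too high.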